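`C[C:1](=[O:8])[C@@H:9](C1CC1)[Si:2](C)(C)C`

On the left, C1 is a carbonyl carbon that carries a methyl group and a double bond to O8. Its neighbour C9 carries one hydrogen, a cyclopropyl group and a trimethylsilyl group, and it is drawn as a stereocentre. The step as drawn is `C[C:1](=[O:8])[C@@H:9](C1CC1)[Si:2](C)(C)C>>C/[C:1]([O:8][Si:2](C)(C)C)=[CH:9]/C1CC1`.

As drawn, from left to right, this step is a 1,3-shift of a silyl group from carbon to oxygen.

What stands on the right? It is a silyl enol ether. C1 bears the methyl group, O8 and a double bond to C9, and C9 bears its hydrogen and the cyclopropyl group. Across that double bond, the methyl and cyclopropyl groups are drawn trans, and C9 is no longer a stereocentre.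

What surrounds the atoms that change partners? Si2 has three methyl groups and one further bond, which goes to C9 on the left and to O8 on the right. O8 is bonded to C1 alone on the left, and on the right it bridges C1 and Si2.

Which bonds change? Si2-O8 is new on the product side, and Si2-C9 is gone: the silicon passes from C9 to O8. C9-C1 rises to a double bond, and C1-O8 drops to a single bond.

A reaction energy is the difference between the reactant and the product, each at its lowest located minimum; the energies are electronic, in the gas phase; the geometries come from B3LYP-D3(BJ)/def2-SVP and stay the same at both levels.

This step's reaction energy is -12.6 kcal/mol at B3LYP/def2-SVP and -10.0 kcal/mol at B3LYP-D3(BJ)/def2-SVP, a shift of +2.6 kcal/mol.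

For this class (203 counted steps), shifts run from +0.2 kcal/mol to +2.8 kcal/mol in eight cases of ten, with a median of +1.4 kcal/mol; this step is among those counted and lies inside that span.

With a further step of this class in hand, the estimate of the reaction energy at B3LYP-D3(BJ)/def2-SVP is the value at B3LYP/def2-SVP plus 1.4 kcal/mol, give or take 1.4 kcal/mol, that span's farthest reach from its median; what the margin covers is the shift's spread among the counted steps, not the error of either level.

On this step: -12.6 kcal/mol plus 1.4 kcal/mol gives -11.2 kcal/mol; at B3LYP-D3(BJ)/def2-SVP the calculation gives -10.0 kcal/mol, a gap of 1.2 kcal/mol, inside the margin.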